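`C=C/[CH:4]=[N+:9](/C)[CH2-:6].CO[CH:2]=[CH2:1]>>C=C[C@@H:4]1[N:9](C)[CH2:6][C@@H:2](OC)[CH2:1]1`

`C=C/[CH:4]=[N+:9](/C)[CH2-:6].N#CC[CH:2]=[CH2:1]>>C=C[C@@H:4]1[N:9](C)[CH2:6][C@@H:2](CC#N)[CH2:1]1`

One class holds both reactions shown: taken from left to right as drawn, either one is a 1,3-dipolar cycloaddition of an azomethine ylide to an alkene.

The same azomethine ylide stands on the left-hand side of the methoxy member and of the cyanomethyl member: C4, which carries a vinyl group, is double-bonded to N9, which carries a methyl group and the positive formal charge, and N9 is joined to C6, a methylene carbon with the negative formal charge. Its partner on that side is in each case an alkene whose double bond joins C2 to C1, a methylene end. The right-hand side of each member is one neutral molecule with a five-membered ring of C4, N9, C6, C2 and C1. Two bonds form, C4-C1 and C6-C2. C4-N9 drops to a single bond, and C1-C2 drops to a single bond. The one group that is changed is the substituent on C2: a methoxy group, bonded through its oxygen, in the methoxy member, and a cyanomethyl group, bonded through its methylene carbon, in the cyanomethyl member. On both sides of each reaction this group is on C2, an atom whose bonds change; on the right-hand side C2 is the ring carbon bonded to C6 and C1. In the cyanomethyl member, the cyano group is on the carbon next to C2.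

The structures of reactants and products were optimised once, at B3LYP-D3(BJ)/def2-SVP, and both levels use them; what is compared throughout is the electronic reaction energy in the gas phase; reaction energies are ranked with their signs, the more negative being the lower, and not ranked at 1.0 kcal/mol or less apart; a reaction energy is, for both members, the difference between the separate, relaxed molecules of the two sides, left-hand side subtracted from right-hand side.

For the reaction energy at M06-2X/def2-TZVP the calculation returns -59.5 kcal/mol for the methoxy member and -64.6 kcal/mol for the cyanomethyl member; the cyanomethyl member's reaction energy is the lower of the two, by 5.1 kcal/mol.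

The methoxy member's reaction energy at ωB97M-V/def2-TZVP amounts to -65.0 kcal/mol, the cyanomethyl member's to -69.8 kcal/mol: the cyanomethyl member is lower in reaction energy by 4.8 kcal/mol.

Subtracting the methoxy member's reaction energy from the cyanomethyl member's gives the energy of a formal exchange: the cyanomethyl member's reaction forwards, the methoxy member's backwards.

Putting ωB97M-V/def2-TZVP in place of M06-2X/def2-TZVP shifts the methoxy member's reaction energy by -5.5 kcal/mol and the cyanomethyl member's by -5.2 kcal/mol; the difference was -5.1 kcal/mol and becomes -4.8 kcal/mol: a change of 0.3 kcal/mol.

For this class the count runs over 381 pairs, which draw on 354 reactions: a pair's difference changes by a median of 0.3 kcal/mol, against 4.5 kcal/mol for a reaction energy alone, both as sizes; in eight pairs out of ten the change is 0.7 kcal/mol or less; ranking is possible at M06-2X/def2-TZVP for 293 pairs: at ωB97M-V/def2-TZVP the ranking comes out the same in 272, opposite in none, too close to call in 21; this pair is part of that count.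

Given a further pair from this class, no correction is applied: the difference at M06-2X/def2-TZVP is taken over at ωB97M-V/def2-TZVP, and eight times out of ten that misses by 0.7 kcal/mol or less; in 272 of the 293 ranked pairs the lower member stays the same; the 0.3 kcal/mol of a difference compares with 4.5 kcal/mol for a reaction energy on its own: at least double; what is measured is the change of level, not the error of either level.

The rule, applied to this pair, misses by 0.3 kcal/mol, within the 0.7 kcal/mol allowed; the ranking is the same both times: the cyanomethyl member lies lower at M06-2X/def2-TZVP and at ωB97M-V/def2-TZVP.

How often such an estimate holds was counted on some computed cases of the class; for further cases it may hold less often.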